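We start from the two partners as the board has them, `CC(=O)O/[CH:4]=[CH:6]/[CH:1]=[CH2:2]` and `C[C:7](c1ccco1)=[S:8]`. In the left-hand molecule, C4 carries the oxygen of the acetate group, and C2, at the other end of the chain, is a methylene carbon. In the right-hand molecule, C7 carries a methyl group and a furan ring and is doubly bonded to S8.

Now we write out the step: `CC(=O)O/[CH:4]=[CH:6]/[CH:1]=[CH2:2].C[C:7](c1ccco1)=[S:8]>>CC(=O)O[C@@H:4]1[CH:6]=[CH:1][CH2:2][S:8][C@@:7]1(C)c1ccco1`. Reading across the arrow, we see that two bonds form, C4-C7 and C2-S8. C7-S8 drops to a single bond, C4-C6 and C1-C2 each drop to a single bond, and C6-C1 rises to a double bond. The product is a six-membered ring containing sulfur, with the acetate group and the furan ring on neighbouring ring carbons. The step drawn here, read from left to right, is a hetero-Diels-Alder reaction of a diene with a thiocarbonyl compound. The calculation has an exo transition state.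

What do we mean by the barrier of this saddle point? How high is it, what becomes of that number on other levels and in other media, and where does the step end?

To keep us all on one convention, unless the sentence names something else, read every energy as electronic energy at ωB97M-V/def2-TZVP on geometries from B3LYP-D3(BJ)/def2-SVP in the gas phase and every barrier as measured from the separated molecules. The saddle point carries an 11.5 kcal/mol barrier at ωB97M-V/def2-TZVP//B3LYP-D3(BJ)/def2-SVP in the gas phase, in electronic energy, above the separated molecules.

We now hold the structures still and change the method. Level after level on the same structures (the saddle point and the minima on both sides, from B3LYP-D3(BJ)/def2-SVP), the barrier in electronic energy above the separated molecules in the gas phase reads 4.0 kcal/mol at B3LYP-D3(BJ)/def2-SVP, 19.6 kcal/mol at B3LYP/6-31G(d), 10.5 kcal/mol at M06-2X/def2-TZVP, 2.2 kcal/mol at PBE0-D3(BJ)/def2-SVP and 11.5 kcal/mol at ωB97M-V/def2-TZVP.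

How far does the barrier move from one method to the next? Set against B3LYP-D3(BJ)/def2-SVP, B3LYP/6-31G(d)//B3LYP-D3(BJ)/def2-SVP raises the barrier, counted from the separated molecules, by 15.6 kcal/mol; both barriers are in electronic energy in the gas phase. For the next comparison, set against B3LYP-D3(BJ)/def2-SVP, M06-2X/def2-TZVP//B3LYP-D3(BJ)/def2-SVP raises the barrier, counted from the separated molecules, by 6.5 kcal/mol; both barriers are in electronic energy in the gas phase. For the third comparison, set against B3LYP-D3(BJ)/def2-SVP, PBE0-D3(BJ)/def2-SVP//B3LYP-D3(BJ)/def2-SVP lowers the barrier, counted from the separated molecules, by 1.8 kcal/mol; both barriers are in electronic energy in the gas phase.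

Last, we change the medium and leave the structures alone. With the first solvent, the barrier, counted from the separated molecules, rises by 2.0 kcal/mol on the way from the gas phase into a conductor-like polarizable continuum model of acetonitrile, at B3LYP-D3(BJ)/def2-SVP, in electronic energy, and the barrier, counted from the separated molecules, rises by 1.8 kcal/mol on the way from the gas phase into the SMD (solvation model based on density) continuum model of acetonitrile, at B3LYP-D3(BJ)/def2-SVP, in electronic energy. With the second solvent, the barrier, counted from the separated molecules, rises by 1.1 kcal/mol on the way from the gas phase into a conductor-like polarizable continuum model of toluene, at B3LYP-D3(BJ)/def2-SVP, in electronic energy, and the barrier, counted from the separated molecules, rises by 1.7 kcal/mol on the way from the gas phase into the SMD (solvation model based on density) continuum model of toluene, at B3LYP-D3(BJ)/def2-SVP, in electronic energy.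

Where does the step lead? The path ends with a -18.5 kcal/mol reaction energy at B3LYP-D3(BJ)/def2-SVP in the gas phase, in electronic energy, between the minima at the two ends of the path. The step brings a -27.1 kcal/mol reaction energy at ωB97M-V/def2-TZVP//B3LYP-D3(BJ)/def2-SVP in the gas phase, in electronic energy, between the minima at the two ends of the path.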